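The bonds to make and break sit on the labelled atoms of `[H]/N=C\[CH:1]([NH:2]C)[NH:7][CH3:8]>>[H]/N=C\[CH:1]=[N:7]\[H].C[NH:2][CH3:8]`. Sorted by what happens to the bonds, this step stands with steps that start from one molecule, from a public data set, recomputed at one level, in which likewise a carbon-nitrogen bond forms, two carbon-nitrogen bonds break and a carbon-nitrogen single bond becomes a double bond. The class takes in which changing bonds share an atom and leaves out all else in a structure; in size the members go up to 10 non-hydrogen atoms.

C8-N2 is the one bond to make: the methyl carbon C8 forms a new bond to N2. C8-N7 and N2-C1 are the two bonds to break, and C1-N7 rises to a double bond. The reactant is a single open-chain molecule. Its carbon C1 carries one hydrogen, two nitrogens and an iminomethyl group, which is a carbon doubly bonded to a nitrogen bearing a hydrogen. N2 and N7 are both amine nitrogens: each is bonded to C1, each bears one hydrogen and each bears one methyl group. The methyl group on N7 is C8, and the methyl group on N2 carries no label. At the saddle point the reacting atoms C1, N2, C8 and N7 form a ring of four atoms. The products are two molecules. One is dimethylamine, in which N2 now bears two methyl groups. The other is a diimine with its new double bond between C1 and N7, and N7 now bears a hydrogen as its one other neighbour.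

In this class one molecule passes through the saddle point; level, geometries and harmonic frequencies: B3LYP-D3(BJ)/def2-SVP, gas phase; both barriers count from the minimum at the reactant end of the path. No vibration is ever at rest; what all of them keep at absolute zero is the zero-point energy, and its change enters the barrier. A correction of -3.1 kcal/mol leads from this step's barrier of 82.5 kcal/mol in electronic energy to 79.4 kcal/mol with zero-point energy. In the 156 steps counted for this class the median correction is -2.5 kcal/mol, four in five from -3.6 kcal/mol to -1.6 kcal/mol; this step's correction lies inside that range. The rule to carry over: electronic barrier less 2.5 kcal/mol gives the barrier with zero-point energy, within 1.1 kcal/mol for at least four in five counted steps. Tried on this step: 82.5 kcal/mol with 2.5 kcal/mol taken off comes to 80.0 kcal/mol; the calculation gives 79.4 kcal/mol: 0.6 kcal/mol off, inside the margin.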